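`CCOc1ccc[n:2]c1.C=CC[CH2:1][Cl:8]`

The first reactant has a six-membered ring with one nitrogen in it. That nitrogen, N2, carries no substituent, and its two ring neighbours each bear hydrogen. An ethoxy group stands on the ring carbon next but one to N2, meta to the nitrogen. In the second reactant, C1 is a methylene carbon bearing the chlorine Cl8 and a further methylene group, and the carbon-carbon double bond begins on the carbon beyond that methylene. The reaction as drawn is `CCOc1ccc[n:2]c1.C=CC[CH2:1][Cl:8]>>C=CC[CH2:1][n+:2]1cccc(OCC)c1.[Cl-:8]`. N2-C1 forms and C1-Cl8 breaks, so the neutral pair on the left becomes a cation charged at N2 and a chloride anion on the right. The step drawn here, read from left to right, is a Menshutkin-type alkylation of an azine at nitrogen by an alkyl halide.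

The forecaster reasoned that the meta ethoxy group would exert only a weak inductive withdrawal on N2. The ring should then behave much like an unsubstituted pyridine. The double bond was thought to lie too far from C1 to help by conjugation. Chloride was expected to be a modest leaving group, and the primary carbon was expected to be easy to attack. The forecaster concluded that the barrier should be that of an ordinary pairing of a pyridine with a primary alkyl chloride in a polar solvent. For the overall step, the forecaster expected the products to lie below the reactants. It reasoned that the medium would stabilise both ions, and that separating them would cost some electrostatic energy.

Barriers are counted from the separated molecules; unless something else is named they are given in electronic energy, in a conductor-like polarizable continuum model of acetonitrile, at ωB97M-V/def2-TZVP//B3LYP-D3(BJ)/ma-def2-SVP (with p functions on hydrogen); the geometries were optimised in that medium too.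

Starting from the bare electronic energy, the calculation finds a barrier in electronic energy above the separated molecules at ωB97M-V/def2-TZVP//B3LYP-D3(BJ)/ma-def2-SVP (with p functions on hydrogen) in a conductor-like polarizable continuum model of acetonitrile that comes to 20.2 kcal/mol. The blind forecast of 23.0 kcal/mol for the barrier in electronic energy above the separated molecules at ωB97M-V/def2-TZVP//B3LYP-D3(BJ)/ma-def2-SVP (with p functions on hydrogen) in a conductor-like polarizable continuum model of acetonitrile was 2.8 kcal/mol too high.

The next kind of energy includes the zero-point vibrations, and with them the step has a barrier in electronic energy with zero-point energy above the separated molecules at ωB97M-V/def2-TZVP//B3LYP-D3(BJ)/ma-def2-SVP (with p functions on hydrogen) in a conductor-like polarizable continuum model of acetonitrile that comes to 20.4 kcal/mol. The enthalpy of activation is the difference in heat content at constant pressure between the transition state and the reactants, with zero-point and thermal energy counted in. On that scale the step shows a barrier in enthalpy above the separated molecules at ωB97M-V/def2-TZVP//B3LYP-D3(BJ)/ma-def2-SVP (with p functions on hydrogen) in a conductor-like polarizable continuum model of acetonitrile that comes to 20.7 kcal/mol.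

Free energy comes next, and the harmonic treatment yields a barrier in free energy (harmonic, 1 atm) above the separated molecules at ωB97M-V/def2-TZVP//B3LYP-D3(BJ)/ma-def2-SVP (with p functions on hydrogen) in a conductor-like polarizable continuum model of acetonitrile that comes to 31.4 kcal/mol. Going from electronic energy to free energy (harmonic, 1 atm) at B3LYP-D3(BJ)/ma-def2-SVP (with p functions on hydrogen) in a conductor-like polarizable continuum model of acetonitrile raises the barrier, counted from the separated molecules, by 11.2 kcal/mol. Treating the low modes after Grimme gives a barrier in free energy (low modes after Grimme, 1 atm) above the separated molecules at ωB97M-V/def2-TZVP//B3LYP-D3(BJ)/ma-def2-SVP (with p functions on hydrogen) in a conductor-like polarizable continuum model of acetonitrile that comes to 33.2 kcal/mol. The other standard state remains, and there the harmonic treatment yields a barrier in free energy (harmonic, 1 M) above the separated molecules at ωB97M-V/def2-TZVP//B3LYP-D3(BJ)/ma-def2-SVP (with p functions on hydrogen) in a conductor-like polarizable continuum model of acetonitrile that comes to 29.5 kcal/mol. In that same standard state the Grimme treatment gives a barrier in free energy (low modes after Grimme, 1 M) above the separated molecules at ωB97M-V/def2-TZVP//B3LYP-D3(BJ)/ma-def2-SVP (with p functions on hydrogen) in a conductor-like polarizable continuum model of acetonitrile that comes to 31.3 kcal/mol.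

Beyond the saddle point lie the cation and the chloride anion. The step has a reaction energy in electronic energy between the separate, relaxed molecules of the two sides at ωB97M-V/def2-TZVP//B3LYP-D3(BJ)/ma-def2-SVP (with p functions on hydrogen) in a conductor-like polarizable continuum model of acetonitrile that comes to -12.3 kcal/mol. The blind forecast of -5.0 kcal/mol for the reaction energy in electronic energy between the separate, relaxed molecules of the two sides at ωB97M-V/def2-TZVP//B3LYP-D3(BJ)/ma-def2-SVP (with p functions on hydrogen) in a conductor-like polarizable continuum model of acetonitrile was 7.3 kcal/mol too high. The path has a reaction energy in electronic energy between the minima at the two ends of the path at ωB97M-V/def2-TZVP//B3LYP-D3(BJ)/ma-def2-SVP (with p functions on hydrogen) in a conductor-like polarizable continuum model of acetonitrile that comes to -17.9 kcal/mol. It also has a reaction energy in electronic energy between the minima at the two ends of the path at B3LYP-D3(BJ)/ma-def2-SVP (with p functions on hydrogen) in a conductor-like polarizable continuum model of acetonitrile that comes to -24.9 kcal/mol.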